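`Fc1cc(F)cc([C:7]2=[CH:5][C@@H:1]3O[C@H:3]2[CH:6]=[CH:4]3)c1>>Fc1cc(F)cc(-[c:7]2[cH:5][cH:1]o[cH:3]2)c1.[CH:4]#[CH:6]`

`CC(=O)N(C)[C:7]1=[CH:5][C@H:1]2O[C@@H:3]1[CH:6]=[CH:4]2>>CC(=O)N(C)[c:7]1[cH:5][cH:1]o[cH:3]1.[CH:4]#[CH:6]`

The two reactions drawn here belong to one class: read from left to right, each is a retro-Diels-Alder loss of an alkyne from a 7-oxanorbornadiene to a furan.

The single change between the two structures is the group on C7: the 3,5-difluorophenyl member carries a 3,5-difluorophenyl ring there, attached through a ring carbon, and the acetyl(methyl)amino member carries an acetyl(methyl)amino group, attached through its nitrogen. Everything else in the two reactants is identical. Each reactant is a bicycle built on a six-membered ring of the carbons C1, C5, C7, C3, C6 and C4, with one oxygen atom bridging C1 and C3. That bridge divides the molecule into two five-membered rings that share the oxygen, C1 and C3. One ring holds the double bond C5-C7 and the other holds the double bond C6-C4. In both reactions, C1-C4 and C3-C6 break, and no new bond forms between atoms that were previously unconnected. C1-C5 and C7-C3 rise to double bonds, and C5-C7 drops to a single bond. C6-C4, a double bond in the reactant, becomes the triple bond of ethyne. C7 belongs to neither breaking bond, and it is directly bonded to C3, one end of the breaking C3-C6. The products of each reaction are ethyne, made up of C4 and C6, and a furan whose ring consists of the oxygen, C1, C5, C7 and C3. The varied group stays on C7, a furan carbon with no bond to the oxygen.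

No structure is optimised anew for the other kind of energy: geometries and harmonic frequencies are those of B3LYP-D3(BJ)/def2-SVP; for either member a barrier is the height above the reactant at its lowest located minimum; at 1.0 kcal/mol or less a gap counts as too close to call; all barriers here come from one level, B3LYP-D3(BJ)/def2-SVP, in the gas phase; a free energy here means 298.15 K and an ideal gas at 1 atm for every molecule.

In electronic energy the barrier is 36.8 kcal/mol for the 3,5-difluorophenyl member and 38.6 kcal/mol for the acetyl(methyl)amino member, a gap of 1.8 kcal/mol with the 3,5-difluorophenyl member as the lower.

In free energy the calculation gives 33.1 kcal/mol for the 3,5-difluorophenyl member and 34.4 kcal/mol for the acetyl(methyl)amino member, a gap of 1.3 kcal/mol with the 3,5-difluorophenyl member as the lower.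

The barriers move by -3.7 kcal/mol for the 3,5-difluorophenyl member and by -4.2 kcal/mol for the acetyl(methyl)amino member between electronic energy and free energy; the gap, the acetyl(methyl)amino member's barrier less the 3,5-difluorophenyl member's, goes from +1.8 kcal/mol to +1.3 kcal/mol: a move of 0.5 kcal/mol.

With 202 pairs of 157 reactions of this class counted, the median size of a barrier's move is 3.7 kcal/mol, that of a gap's move 0.2 kcal/mol; 0.5 kcal/mol or less is the move of eight gaps in ten; of the 95 pairs whose gap is called in electronic energy, the order in free energy is the same in 82, the reverse in none and too close to call in 13; the count takes in this pair too.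

When a further pair of the class is taken up, the gap in free energy is usually found within 0.5 kcal/mol of the gap in electronic energy; a single barrier is another matter: its median move, 3.7 kcal/mol, is at least twice the gap's, 0.2 kcal/mol; the 0.5 kcal/mol comes from the spread of the gaps' moves and says nothing of the error of the harmonic treatment.

With 0.5 kcal/mol, the move of this pair's gap lies within the allowance of 0.5 kcal/mol; the order of the two holds, with the 3,5-difluorophenyl member the lower in electronic energy as in free energy.

How often such an estimate holds was counted on some computed cases of the class; for further cases it may hold less often.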